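`CO[C:1](=[O:9])[N-:3][N+:7]#[C:4]c1ccc(Cl)cc1`

Which bonds have to be made and which broken to get from left to right? Start at C4 and O9 and read the reaction: `CO[C:1](=[O:9])[N-:3][N+:7]#[C:4]c1ccc(Cl)cc1>>CO[c:1]1[o:9][c:4](-c2ccc(Cl)cc2)[n:7][n:3]1`. The step drawn here, read from left to right, is a ring closure of an N-acyl nitrile imine to a 1,3,4-oxadiazole. The ring closes through the carbonyl oxygen of the alkoxycarbonyl group on nitrogen, not through that group's alkoxy oxygen. On the left you have `CO[C:1](=[O:9])[N-:3][N+:7]#[C:4]c1ccc(Cl)cc1`, an open chain with a formal negative charge on N3 and a formal positive charge on N7. On the right you have `CO[c:1]1[n:3][n:7][c:4](-c2ccc(Cl)cc2)[o:9]1`, a neutral molecule with a five-membered ring made of C1, O9, C4, N7 and N3. What is new on the product side? C4-O9 is the one bond that forms, and it closes the ring. What is gone? No atom leaves and no link between two atoms is cut, and you can check that by following the chain through the ring. The remaining changes in the drawing are changes of bond order. C1-O9 drops to a single bond. N3-C1 rises to a double bond. C4-N7 is drawn as a triple bond on the left and as a double bond on the right. And the two formal charges? Neither appears on the right. What sits at the reacting atoms? C4 carries a para-chlorophenyl group, and C1 carries a methoxy group. Everything here is at B3LYP-D3(BJ)/def2-SVP in the gas phase, the geometries and harmonic frequencies too; the class is one in which one molecule becomes another; a reaction energy here is the product side's energy less the reactant side's, taken between the reactant and the product, each at its lowest located minimum. The correction of this step is +1.5 kcal/mol: its reaction energy is -22.5 kcal/mol in electronic energy and -21.0 kcal/mol with zero-point energy. Every vibration keeps some energy even at absolute zero, its zero-point energy; no molecule is gained or lost here, so the correction reflects stiffer or softer vibrations, not more or fewer of them. Taking every class together, over 14,077 computed steps in which one molecule becomes another, none larger than 26 non-hydrogen atoms, the median correction is 0.0 kcal/mol, four in five from -0.9 kcal/mol to +1.8 kcal/mol; where no class is known, nothing is added to the electronic reaction energy; keep a margin of 1.8 kcal/mol. Within the class, over 134 counted steps, the correction has its median at +1.6 kcal/mol; +1.5 kcal/mol to +1.9 kcal/mol holds four of five; the step told here stands at the lower end of that range. To estimate the reaction energy with zero-point energy of a further step of this class, add 1.6 kcal/mol to its electronic reaction energy and allow 0.3 kcal/mol (how far that range reaches from its median); such a margin covers the correction alone and says nothing of how accurate either reaction energy is. This step by the coarser rule: -22.5 kcal/mol unchanged, against -21.0 kcal/mol from the calculation, a gap of 1.5 kcal/mol, inside that rule's margin of 1.8 kcal/mol. The class's rule, worked likewise: -22.5 kcal/mol plus 1.6 kcal/mol gives -20.9 kcal/mol, 0.1 kcal/mol from the computed -21.0 kcal/mol, inside the class's margin of 0.3 kcal/mol; on this step the class's rule is the closer of the two. B3LYP-D3(BJ)/def2-SVP puts this step's electronic reaction energy too high: on the same geometries ωB97M-V/def2-TZVP gives -31.3 kcal/mol.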